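`Cl[C:3]#[N+:9][O-:1].CO[C:2]1=[CH:6]C(=O)CCC1`

Two bonds have to be made: C3-C2 forms and O1-C6 forms. No bond of either drawing is lost outright. C3-N9, drawn triple in `Cl[C:3]#[N+:9][O-:1]`, is drawn double in the product, and C2-C6 drops to a single bond. The ring partner is `CO[C:2]1=[CH:6]C(=O)CCC1`, where C2 bears the methoxy group and C6 stands next to the ketone carbon. The product `CO[C@@:2]12CCCC(=O)[C@@H:6]1[O:1][N:9]=[C:3]2Cl` has a new ring of five atoms joined to the carbocycle along C2-C6. At the saddle point the reacting atoms likewise form a ring of five atoms.

What does a sceptic need before quoting a barrier for this step? A convention, to begin with: what follows is electronic energy at B3LYP-D3(BJ)/def2-SVP in the gas phase wherever nothing else is named, with each barrier counted from the separated molecules. The saddle point and the minima on both sides were optimised at that level, and every other level named below is a single point on those geometries.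

How high is the climb at the geometry's own level? The optimised structures yield a barrier in electronic energy above the separated molecules at B3LYP-D3(BJ)/def2-SVP in the gas phase that comes to 10.4 kcal/mol. And where does the product lie? The calculation finds a reaction energy in electronic energy between the separate, relaxed molecules of the two sides at B3LYP-D3(BJ)/def2-SVP in the gas phase that comes to -36.5 kcal/mol.

How firmly does that barrier stand once the level is changed? Take the same name without its dispersion term: the result is a barrier in electronic energy above the separated molecules at B3LYP/def2-SVP//B3LYP-D3(BJ)/def2-SVP in the gas phase that comes to 19.8 kcal/mol. Set against the starting level, going from B3LYP-D3(BJ)/def2-SVP to B3LYP/def2-SVP//B3LYP-D3(BJ)/def2-SVP, in electronic energy in the gas phase, raises the barrier, counted from the separated molecules, by 9.3 kcal/mol.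

What of another level with the same basis set? Here one obtains a barrier in electronic energy above the separated molecules at PBE0-D3(BJ)/def2-SVP//B3LYP-D3(BJ)/def2-SVP in the gas phase that comes to 11.3 kcal/mol. In the comparison, going from B3LYP-D3(BJ)/def2-SVP to PBE0-D3(BJ)/def2-SVP//B3LYP-D3(BJ)/def2-SVP, in electronic energy in the gas phase, moves the barrier, counted from the separated molecules, by 0.9 kcal/mol, which counts as about the same.

Next comes a level with a different basis set, which returns a barrier in electronic energy above the separated molecules at M06-2X/6-311+G(d,p)//B3LYP-D3(BJ)/def2-SVP in the gas phase that comes to 15.9 kcal/mol. As for the difference, going from B3LYP-D3(BJ)/def2-SVP to M06-2X/6-311+G(d,p)//B3LYP-D3(BJ)/def2-SVP, in electronic energy in the gas phase, raises the barrier, counted from the separated molecules, by 5.4 kcal/mol.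

Two range-separated levels remain to be asked. For one of them, going from B3LYP-D3(BJ)/def2-SVP to ωB97X-D/def2-TZVP//B3LYP-D3(BJ)/def2-SVP, in electronic energy in the gas phase, raises the barrier, counted from the separated molecules, by 8.8 kcal/mol. For the other, going from B3LYP-D3(BJ)/def2-SVP to ωB97M-V/def2-TZVP//B3LYP-D3(BJ)/def2-SVP, in electronic energy in the gas phase, raises the barrier, counted from the separated molecules, by 5.9 kcal/mol.

Does the reaction energy depend on the level too? On the same geometries one obtains a reaction energy in electronic energy between the separate, relaxed molecules of the two sides at ωB97M-V/def2-TZVP//B3LYP-D3(BJ)/def2-SVP in the gas phase that comes to -45.1 kcal/mol.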